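`Clc1[c:9](nc(n1C)CNc1ccc2sncc2c1)[Cl:3].c1[c:8]([O-:7])cccc1`

The bonds to look at are C9-O7 and C9-Cl3, in this scheme: `Clc1[c:9](nc(n1C)CNc1ccc2sncc2c1)[Cl:3].c1[c:8]([O-:7])cccc1>>Clc1[c:9]([O:7][c:8]2ccccc2)nc(CNc2ccc3sncc3c2)n1C.[Cl-:3]`. C9-O7 forms and C9-Cl3 breaks. What happens here is an attack of an anionic nucleophile on a halogen-bearing aromatic carbon.

I read the drawing the way I read any scheme before weighing out reagents. On the left, C9 belongs to a five-membered ring with two nitrogens, is bonded to one ring nitrogen and to the neighbouring ring carbon, and carries Cl3. That neighbouring carbon carries a chlorine too, and this chlorine remains in the product. O7 is the charged oxygen of the phenoxide, bonded to C8 of a benzene ring. On the right, O7 bridges C8 and C9, and Cl3 stands alone as chloride. The negative charge sits on O7 on one side and on the chloride on the other. The methyl group on nitrogen and the side chain with its fused rings look the same on both sides.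

How high is the saddle point between these two pictures? And which number deserves the name of the barrier, when one saddle point can be quoted in several ways?

Throughout, the zero is the isolated molecules, in gas-phase electronic energy, save where noted. A neural network potential named OrbMol v2 yielded both energies and geometries.

Take the bare electronic energy as the opening figure. For the substrate and the phenoxide, the computation yields a barrier of 8.8 kcal/mol, in electronic energy, above the separate molecules. One starting conformer stands behind the barrier.

What happens to that figure in free energy? The treatment of low modes after Grimme gives each vibration an entropy between that of a harmonic oscillator and that of a free rotor, with softer vibrations nearer the rotor, while zero-point energy and enthalpy stay harmonic. Here, in free energy (low modes treated after Grimme, 1 atm and 298 K), the barrier counted from the separated molecules lies 13.9 kcal/mol above its value in electronic energy. The saddle point then stands at a barrier of 22.7 kcal/mol, in free energy, above the separated molecules.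

From where is the barrier counted? Two reacting molecules can be taken apart, or as the pair they form. Counting from the partners' complex instead of the separate molecules adds 34.1 kcal/mol to the electronic barrier. The calculation arrives at a barrier of 42.9 kcal/mol, in electronic energy, above the complex of the two partners. Beside it stands a barrier of 43.7 kcal/mol, in free energy, above the complex of both partners.

The step has a reaction energy of -16.7 kcal/mol, in electronic energy, between the two end minima, where the products remain together as one complex (a count from the complex of the reactants, not from the separated molecules). The potential approximates ωB97M-V in def2-TZVPD. To match DFT on like steps, the energy of the saddle point was lowered by three tenths of a kcal/mol. A hydrogen bond that is not drawn joins a hydrogen on nitrogen of the substrate to O7 at the start.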